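Notes to self, on `C1CC1/[CH:4]=[CH:7]/[CH:8]=[CH2:5].CO/[CH:6]=[CH:9]/C#N>>CO[C@@H:6]1[CH2:5][CH:8]=[CH:7][C@H:4](C2CC2)[C@H:9]1C#N`: C5-C6 forms and C4-C9 forms. Nothing has to break outright. C5-C8, C7-C4 and C6-C9 each drop to a single bond, and C8-C7 rises to a double bond.

The step drawn here, read from left to right, is a Diels-Alder reaction.

Who carries what: the four-carbon chain C4, C7, C8, C5 has a methylene end at C5 and the cyclopropyl ring on C4. In the other molecule, C6 carries the methoxy group and C9 carries the cyano group. So the methylene end joins the methoxy carbon, and the cyclopropyl carbon joins the cyano carbon. The product has a ring of six carbons as drawn, C6, C5, C8, C7, C4 and C9, with C8-C7 as its double bond. C4, C9 and C6 stand in a row in that ring, bearing the cyclopropyl, cyano and methoxy groups in turn.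

At the saddle point the reacting atoms form a ring of six atoms, and the transition state is exo, with the cyano group as the reference group. The saddle point and the minima on both sides come from B3LYP-D3(BJ)/def2-SVP in gas phase, geometry and frequencies alike. The other two levels, B3LYP/6-31G(d) and ωB97X-D/6-311+G(d,p), are single points on those structures.

Open questions for later me: how high is the barrier at each level? What is the reaction energy at each? How far does each single point stand from the geometry's own level?

For the bookkeeping: unless the sentence names something else, read every energy as electronic energy at B3LYP-D3(BJ)/def2-SVP in the gas phase and every barrier as measured from the separated molecules.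

Barriers come first. The geometry's own level gives an 18.2 kcal/mol barrier above the separated molecules, in electronic energy at B3LYP-D3(BJ)/def2-SVP in the gas phase. The first single point comes out with a 28.4 kcal/mol barrier above the separated molecules, in electronic energy at B3LYP/6-31G(d)//B3LYP-D3(BJ)/def2-SVP in the gas phase. The second single point has a 22.7 kcal/mol barrier above the separated molecules, in electronic energy at ωB97X-D/6-311+G(d,p)//B3LYP-D3(BJ)/def2-SVP in the gas phase.

Now the reaction energies, in the same order of levels. The geometry's own level gives a reaction energy of -35.3 kcal/mol between the separate, relaxed molecules of the two sides, in electronic energy at B3LYP-D3(BJ)/def2-SVP in the gas phase. With the first single point the calculation has a reaction energy of -25.7 kcal/mol between the separate, relaxed molecules of the two sides, in electronic energy at B3LYP/6-31G(d)//B3LYP-D3(BJ)/def2-SVP in the gas phase. The second single point ends on a reaction energy of -39.7 kcal/mol between the separate, relaxed molecules of the two sides, in electronic energy at ωB97X-D/6-311+G(d,p)//B3LYP-D3(BJ)/def2-SVP in the gas phase.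

Last, each barrier against the geometry's own level, same order again. From B3LYP-D3(BJ)/def2-SVP to B3LYP/6-31G(d)//B3LYP-D3(BJ)/def2-SVP the barrier, counted from the separated molecules, rises by 10.2 kcal/mol; both barriers are in electronic energy in the gas phase. From B3LYP-D3(BJ)/def2-SVP to ωB97X-D/6-311+G(d,p)//B3LYP-D3(BJ)/def2-SVP the barrier, counted from the separated molecules, rises by 4.5 kcal/mol; both barriers are in electronic energy in the gas phase.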